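Two bonds have to be made in `C1CC1[N+:8](=[CH2:7])[O-:1].c1coc([C:9]#[CH:6])n1>>c1coc([C:9]2=[CH:6][O:1][N:8](C3CC3)[CH2:7]2)n1`: C7-C9 and O1-C6. Alongside them C7-N8 drops to a single bond, and C9-C6, drawn as a triple bond on the left, stands as a double bond on the right. The step drawn here, read from left to right, is a 1,3-dipolar cycloaddition of a nitrone to an alkyne.

Take the partners one at a time. The nitrone `C1CC1[N+:8](=[CH2:7])[O-:1]` has a carbon with two hydrogens, C7, double-bonded to N8. N8 carries the positive charge and a cyclopropyl ring, and O1, sitting on N8, carries the negative charge. The alkyne `c1coc([C:9]#[CH:6])n1` has a terminal carbon, C6, with its one hydrogen, and C9 carries a five-membered ring holding one oxygen and one nitrogen. On the right-hand side C7 is joined to C9 and O1 to C6, so C9, C6, O1, N8 and C7 close up into a five-membered ring, with the double bond between C9 and C6 inside it. N8 keeps its cyclopropyl ring and C9 keeps the other ring. Three things are open for anyone planning this chemistry: the place of the top of the climb, its height, and the order in which the new bonds come.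

First the ground rules. Here the level is B3LYP-D3(BJ)/def2-SVP in the gas phase, energies are told in electronic energy and a barrier is measured from the complex of the two partners, save where something else is named. The bond orders are of Wiberg's kind, in the IAO basis and the charges are IAO charges.

Look at the pairs C7 with C9 and O1 with C6: at 3% of the stretch of the path in which the bonds change, the electronic energy at B3LYP-D3(BJ)/def2-SVP in the gas phase is 4.8 kcal/mol above the complex of the two partners, with C7-C9 at 2.71 Å (bond order 0.06), O1-C6 at 2.44 Å (0.09).

Where does the transition state lie? 42% of the stretch of the path in which the bonds change lies before the transition state. How high is it? The climb comes out as an 11.1 kcal/mol barrier above the complex of the two partners, in electronic energy at B3LYP-D3(BJ)/def2-SVP in the gas phase. Right beside it stands a 13.6 kcal/mol barrier above the complex of the two partners, in electronic energy at ωB97M-V/def2-TZVP//B3LYP-D3(BJ)/def2-SVP in the gas phase. The path runs in one stage.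

Which of the two new bonds, C7-C9 or O1-C6, has come further at the transition state? C7-C9 and O1-C6 are about equally far along at the transition state. How much of the bond change is done by then? At the transition state the two forming bonds stand, on average, at 29% of their change in bond order; under 40% counts as early and over 60% as late, so it is early; the per cent of the stretch measures something else, the place on the way.

And over the whole path, do C7-C9 and O1-C6 change together or one after the other? Along the path C7-C9 and O1-C6 change together. Where on the path does each of them reach the midpoint of its change? C7-C9 has made half of its change by 56% of the stretch of the path in which the bonds change, and O1-C6 has made half of its change by 58% of that stretch.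

Look again at C7-C9 and O1-C6 towards the close of that stretch: at 96% of the stretch of the path in which the bonds change, the electronic energy at B3LYP-D3(BJ)/def2-SVP in the gas phase is 34.9 kcal/mol below the complex of the two partners, with C7-C9 at 1.60 Å (bond order 0.94), O1-C6 at 1.44 Å (1.02).

The point at 96% of that stretch is not the path's end: its energy stands 13.7 kcal/mol above the minimum at the product end of the path. The step carries a -48.6 kcal/mol reaction energy between the minima at the two ends of the path, in electronic energy at B3LYP-D3(BJ)/def2-SVP in the gas phase.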